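The reactant `CC(C)C[CH2:8][NH2:2]` carries its primary amino group N2 on a methylene carbon, C8, whose other neighbour is the isobutyl chain. C8 holds two hydrogens, H8a and H8b. In the step `CC(C)C[CH2:8][NH2:2]>>CC(C)C[C-:8]=[NH2+:2].[H][H]` both leave the same carbon: C8-H8b breaks, C8-H8a breaks, and H8b-H8a forms, so that dihydrogen `[H][H]` departs. What remains is `CC(C)C[C-:8]=[NH2+:2]`, drawn with a negative formal charge on C8 and a positive one on N2. In that drawing C8-N2 rises to a double bond. The three reacting atoms C8, H8a and H8b make up a three-membered ring at the transition state.

What would one expect from these structures alone? The forecaster reasoned that extruding dihydrogen from one saturated carbon should be very costly. It reasoned that two bonds to hydrogen must be given up in a tight three-membered arrangement. The lone pair on N2 was expected to give some relief at C8, and the alkyl chain was expected to stay a bystander. The forecaster saw nothing to tell H8a from H8b, so it expected the bond changes to go together, with no bond in the lead. The forecaster thought that the hydrogens would have to come close to each other before a real bond could arise between them, so the transition state should be late. It expected a single stage with no intermediate.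

Two conventions are needed for following the path: energies are given in electronic energy at B3LYP-D3(BJ)/def2-SVP in the gas phase, unless something else is named, and a barrier is counted from the minimum at the reactant end of the path. Also, the bond orders are of Wiberg's kind, in the IAO basis.

The place to look near the reactant end is the triangle of C8, H8a and H8b, in particular the two bonds from carbon to hydrogen side by side. The calculation finds that at 22% of the stretch of the path in which the bonds change the electronic energy at B3LYP-D3(BJ)/def2-SVP in the gas phase is 68.7 kcal/mol above the minimum at the reactant end of the path, with H8b-H8a at 1.34 Å (bond order 0.07), C8-H8b at 1.11 Å (0.86), C8-H8a at 1.74 Å (0.66).

Where does the top of the path lie? The calculation gives a 77.7 kcal/mol barrier in electronic energy above the minimum at the reactant end of the path at B3LYP-D3(BJ)/def2-SVP in the gas phase. A single-point energy on the same geometry gives an 83.8 kcal/mol barrier in electronic energy above the minimum at the reactant end of the path at ωB97M-V/def2-TZVP//B3LYP-D3(BJ)/def2-SVP in the gas phase. On the height: the blind forecast of 98.0 kcal/mol for the barrier in electronic energy above the minimum at the reactant end of the path at B3LYP-D3(BJ)/def2-SVP in the gas phase came out 20.3 kcal/mol too high. According to the calculation, the transition state comes at 42% of the stretch of the path in which the bonds change. On the position of the saddle point: the blind forecast that the transition state would be late does not hold: judged by how far the bond changes have come, the transition state is central.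

At that saddle point the three changing bonds can be set against one another. The calculation finds that at the transition state, C8-H8a is further along than C8-H8b, and that at the transition state, C8-H8b and H8b-H8a are about equally far along.

Beyond the top, the quantity to watch is the separation between H8b and H8a, next to what remains of each hydrogen's tie to C8. The calculation finds that at 50% of the stretch of the path in which the bonds change the electronic energy at B3LYP-D3(BJ)/def2-SVP in the gas phase is 76.7 kcal/mol above the minimum at the reactant end of the path, with H8b-H8a at 0.93 Å (bond order 0.48), C8-H8b at 1.31 Å (0.48), C8-H8a at 1.97 Å (0.35).

Whether these changes can be put into a sequence along the whole path is a separate question. On the sequence: the blind forecast that the two bonds would change together along the path is one that the numbers lean against: they put C8-H8a ahead of C8-H8b, though not by enough on every measure for a firm call.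

There remains the question of how the path as a whole is shaped. On the shape of the path: the forecast that the path would run in one stage holds: along the path the bonds change in one stage.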